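On seeing `C[O:5][C@:1](C)(N)[C@@H:9](N)[OH:3]` beside `C[O:5][C@@H:9](N)[C@:1](C)(N)[OH:3]`, the forecaster thought of an exchange in which two oxygen substituents on neighbouring carbons would swap places in one event. The drawn structures fix the bookkeeping. The methoxy oxygen O5 sits on C1, which also carries a methyl group and an amino group. The hydroxyl oxygen O3 sits on C9, which carries an amino group and a hydrogen. In the product the two oxygens have changed carbons: C1-O5 breaks and C9-O3 breaks, while C1-O3 forms and C9-O5 forms.

The forecaster pictured both oxygens bridging the two carbons at once. It reasoned that such a bridged arrangement should be costly, since each oxygen would be shared between two carbons with poor overlap while both carbons would take on positive character. The forecaster argued that the amino group on each reacting carbon could donate its lone pair into the developing positive centre, and that the methyl group on C1 should help further. The forecaster concluded that these groups would bring the cost down, but that a double migration of heteroatoms should still be a demanding event.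

For the position of the saddle point the forecaster reasoned from the two ends. Reactant and product were thought to differ only in which carbon bears which oxygen, so the energy change should be small and the transition state should lie in the middle of the path. For the geometry the forecaster expected long partial bonds. It reasoned that the hydroxyl oxygen should stay farther from C1 than the methoxy oxygen from C9, since the more substituted carbon would carry more cationic character and would tolerate a longer contact.

The calculation can now be taken item by item, geometry at the outset. The reacting atoms C1, O3, C9 and O5 form a ring of four atoms at the saddle point. For reference, the two bonds to be given up start as C1-O5 at 1.44 Å at the reactant end of the path and C9-O3 at 1.40 Å. The optimised saddle point has C1-O3 at 2.09 Å at the transition state. For this contact of the hydroxyl oxygen, the forecast of 2.10 Å for C1-O3 came out 0.01 Å too long, which counts as a hit. The methoxy oxygen is found with C9-O5 at 1.93 Å. The forecast of 2.00 Å for C9-O5 came out 0.07 Å too long, which counts as a hit. The two departing contacts stand as C1-O5 at 2.32 Å and C9-O3 at 1.83 Å.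

How far each bond has come is a matter of bond orders, and a convention is needed: bond orders are Wiberg bond orders in the IAO basis and charges are IAO charges, at B3LYP-D3(BJ)/def2-SVP. On the breaking side, the bond order of C1-O5 at the transition state, 0.09, is smaller than that of C9-O3, 0.46. On the forming side, the bond order of C9-O5 at the transition state, 0.37, is larger than that of C1-O3, 0.23. Expressed as progress, C1-O5 has covered 91% of the way to its product bond order at the transition state, whereas C1-O3 has covered 22% of the way to its product bond order. Around C1, then, along the path C1-O5 changes before C1-O3. The oxygens can be followed by their charges: O5 carries a charge of -0.42 e on O5 at the reactant end of the path and a charge of -0.63 e on O5 at the transition state. Averaged over the ring, the four forming and breaking bonds have made 51% of their change in bond order on average. As to where the saddle point lies, the blind forecast that the transition state would be central holds: the saddle point is central.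

The energies remain, and they too need a convention: unless something else is named, an energy here is an electronic energy at ωB97M-V/def2-TZVP on geometries from B3LYP-D3(BJ)/def2-SVP in the gas phase, and a barrier is counted from the minimum at the reactant end of the path. Between the two isomers the computed path has a reaction energy of -0.2 kcal/mol in electronic energy between the minima at the two ends of the path at ωB97M-V/def2-TZVP//B3LYP-D3(BJ)/def2-SVP in the gas phase. The climb to the four-atom ring comes out as a barrier of 72.7 kcal/mol in electronic energy above the minimum at the reactant end of the path at ωB97M-V/def2-TZVP//B3LYP-D3(BJ)/def2-SVP in the gas phase. On the height of that climb, the blind forecast of 52.0 kcal/mol for the barrier in electronic energy above the minimum at the reactant end of the path at ωB97M-V/def2-TZVP//B3LYP-D3(BJ)/def2-SVP in the gas phase came out 20.7 kcal/mol too low.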